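Notes to self, starting from the drawings. One molecule, `C[C:2]([CH:8]=[CH2:9])=[CH2:3]`, carries a methyl group on C2; C3 is the methylene end beside C2, C8 carries a hydrogen, and C9 is the methylene end beside C8. The other molecule, `O=C[C:5](F)=[CH2:4]`, has fluorine and a formyl group together on C5, and C4 at the far end of its double bond is a plain methylene. The step as drawn:

`C[C:2]([CH:8]=[CH2:9])=[CH2:3].O=C[C:5](F)=[CH2:4]>>C[C:2]1=[CH:8][CH2:9][C@:5](F)(C=O)[CH2:4][CH2:3]1`

The step drawn here, read from left to right, is a Diels-Alder reaction.

Reading the product against the two molecules: two bonds form, C9-C5 and C3-C4. So the methylene end beside the methyl-bearing C2 pairs with the plain methylene, and the other methylene end pairs with the carbon holding fluorine and formyl. A six-membered ring closes through C2, C8, C9, C5, C4 and C3. C8-C2 rises to a double bond, and the methyl group stays on C2. C9-C8, C2-C3 and C5-C4 each drop to a single bond. C5 ends up bonded to fluorine, the formyl carbon, C4 and C9.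

The saddle point and the minima on both sides were optimised at B3LYP-D3(BJ)/def2-SVP, and every other level here is a single point on those geometries. At the saddle point the reacting atoms form a ring of six atoms, with the formyl group endo and the carbonyl s-cis.

Open questions for this one saddle point: how high is it above the separated molecules at the level of the geometry? What does each other level give for the barrier, and how large is the shift each time? And what is the reaction energy, level by level?

For the energies, unless the sentence names something else, read every energy as electronic energy at B3LYP-D3(BJ)/def2-SVP in the gas phase and every barrier as measured from the separated molecules. The calculation gives this step an 8.7 kcal/mol barrier at B3LYP-D3(BJ)/def2-SVP in the gas phase, in electronic energy, above the separated molecules. The ring product comes with a reaction energy of -48.1 kcal/mol at B3LYP-D3(BJ)/def2-SVP in the gas phase, in electronic energy, between the separate, relaxed molecules of the two sides.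

Next level: M06-2X/6-31G(d), with its own functional and its own basis set. The ring product now comes with a reaction energy of -53.9 kcal/mol at M06-2X/6-31G(d)//B3LYP-D3(BJ)/def2-SVP in the gas phase, in electronic energy, between the separate, relaxed molecules of the two sides. The saddle point carries a 12.2 kcal/mol barrier at M06-2X/6-31G(d)//B3LYP-D3(BJ)/def2-SVP in the gas phase, in electronic energy, above the separated molecules. With B3LYP-D3(BJ)/def2-SVP as the reference, M06-2X/6-31G(d)//B3LYP-D3(BJ)/def2-SVP gives a barrier, counted from the separated molecules, that is 3.5 kcal/mol higher, in electronic energy in the gas phase.

Then ωB97X-D/def2-TZVP, again a different functional and a different basis set. Here the ring product comes with a reaction energy of -48.9 kcal/mol at ωB97X-D/def2-TZVP//B3LYP-D3(BJ)/def2-SVP in the gas phase, in electronic energy, between the separate, relaxed molecules of the two sides. The saddle point carries a 16.8 kcal/mol barrier at ωB97X-D/def2-TZVP//B3LYP-D3(BJ)/def2-SVP in the gas phase, in electronic energy, above the separated molecules. With B3LYP-D3(BJ)/def2-SVP as the reference, ωB97X-D/def2-TZVP//B3LYP-D3(BJ)/def2-SVP gives a barrier, counted from the separated molecules, that is 8.1 kcal/mol higher, in electronic energy in the gas phase.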